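Two bonds have to break in `CC(=O)O[C:3]1=[CH:9][C@H:2](C)[S:7](=O)(=O)[CH2:8]1>>CC(=O)O[C:3](/[CH:9]=[CH:2]\C)=[CH2:8].O=[S:7]=O`: C2-S7 and C8-S7. The starting material is a five-membered ring of one sulfur and four carbons. S7 is the sulfur; it carries two doubly bonded oxygens and is joined to C2 and C8. The ring's one carbon-carbon double bond runs between C3 and C9. C3 carries an acetate group through its oxygen, and C9 carries one hydrogen. C2 is a stereocentre, joined to S7 and C9, with a methyl group and a hydrogen on it. C8 is a plain methylene between S7 and C3. Cutting both bonds at the sulfur opens the ring, and S7 leaves with its two oxygens as sulfur dioxide, a small molecule of its own. C9-C3 drops to a single bond. C2-C9 rises to a double bond, and C3-C8 rises to a double bond. The organic product is an open-chain diene: C8 is now a terminal methylene on C3, and C2 is now a double-bond carbon, drawn with its methyl group on the same side as C3. 35 reactions that we have computed ourselves make up a card (the numbers of one class's reactions, counted together) of this reaction's class: each is, as drawn, a cheletropic loss of sulfur dioxide from a 3-sulfolene to a diene; these reactions all start from a 3-sulfolene with a methyl group on a saturated ring carbon and a group on a double-bond carbon; of each the card counts the path that forms the new stereogenic double bond in the (Z) form. The card's reactions differ from one another in the group on the double-bond carbon farther from the methyl group; in all else that is drawn they are alike. All energies here are electronic, at ωB97M-V/def2-TZVP//B3LYP-D3(BJ)/def2-SVP in the gas phase, and a barrier is measured from the minimum at the reactant end of the path. The card's median barrier is 37.7 kcal/mol, and eight of ten of its barriers lie between 36.5 kcal/mol and 39.0 kcal/mol. The card's test on itself: each member is left out in turn and given the median of the others; the mean absolute error is 0.9 kcal/mol, and 94% of the estimates lie within two kcal/mol. Estimated from the other members alone, this reaction's barrier is 37.7 kcal/mol. The barrier that the calculation finds for this reaction is 37.3 kcal/mol. Against the card's middle eight tenths this barrier lies inside the span. By 0.4 kcal/mol the estimate is too high: a miss smaller than the card's mean error, 0.9 kcal/mol. Of the two breaking bonds the card counts, in each reaction, the shorter and the longer; at the saddle point, the shorter breaking bond (C8-S7 here): between 2.16 Å and 2.30 Å in eight of ten of the card's reactions, 2.24 Å by the card's estimate, 2.26 Å in the calculation; the longer breaking bond (C2-S7 here): between 2.42 Å and 2.52 Å in eight of ten of the card's reactions, 2.47 Å by the card's estimate, 2.45 Å in the calculation.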